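`C[N:8](C)[C@@:7]1(CC2CCCC2)[N:3]=[N:2]1`

Notes to self, starting from the drawing. The reacting carbon, C7, carries a dimethylamino group through N8 and a cyclopentylmethyl chain through its methylene carbon, and it is also a ring atom, bonded to both N2 and N3. The reaction as drawn: `C[N:8](C)[C@@:7]1(CC2CCCC2)[N:3]=[N:2]1>>C[N:8](C)[C:7]CC1CCCC1.[N:3]#[N:2]`. As drawn, from left to right, this step is a loss of dinitrogen from a diazirine to a carbene.

Start with the ring of the reactant. It has three atoms, C7, N2 and N3, with a double bond between the two nitrogens and a single bond from each nitrogen to C7. C7 carries no hydrogen: its four bonds go to the two ring nitrogens, to N8 and to the methylene carbon. N8 bears two methyl groups and no hydrogen. The methylene carbon links C7 to a five-membered carbon ring, attached through one ring carbon. No formal charge is drawn on any atom, on either side of the arrow.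

Now the changes. Two bonds break, C7-N3 and C7-N2, and both of them belong to the three-membered ring, so the ring opens completely and both nitrogens leave C7. No new bond forms between separate atoms as drawn, and no hydrogen changes place. The methyl groups on N8, the methylene carbon and the five-membered ring appear on the product side as they stand in the reactant.

What is new on the product side: C7 bears two substituents, N8 and the methylene carbon, and N2 and N3 form a separate molecule of dinitrogen, joined by a triple bond.

The geometries come from B3LYP-D3(BJ)/def2-SVP; the barriers, electronic energies in the gas phase, count from the reactant at its lowest located minimum. From B3LYP-D3(BJ)/def2-SVP to ωB97M-V/def2-TZVP this step's barrier goes from 17.2 kcal/mol to 19.8 kcal/mol: by +2.6 kcal/mol. For that change the class's median is +1.3 kcal/mol over 56 steps computed alike; eight of ten lie between -0.2 kcal/mol and +2.7 kcal/mol; this step lies inside that span. Add the class's median to a barrier at B3LYP-D3(BJ)/def2-SVP: in eight of ten or more of these steps the sum lay within 1.5 kcal/mol of the barrier at ωB97M-V/def2-TZVP; on a next step of the class allow for as much. On this step itself 17.2 kcal/mol with the median added gives 18.5 kcal/mol, 1.3 kcal/mol from the 19.8 kcal/mol at ωB97M-V/def2-TZVP: within that allowance; without the median added the miss is 2.6 kcal/mol; this step is itself among the 56 steps counted.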